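Start with the two rings as drawn, `CO[C:1]1=[C:5](Cl)[CH2:4][O:9][C:6](=O)[CH2:8]1` and `O=[C:6]1[CH2:8][C:1](c2cccc(F)c2)=[C:5](Cl)[CH2:4][O:9]1`. Each is a six-membered ring made of C1, C5, C4, O9, C6 and C8, with a chlorine on C5 and a carbonyl oxygen on C6. The one difference is the group on C1: methoxy in one member, 3-fluorophenyl in the other. Two bonds break, C8-C6 and C4-O9. Carbon dioxide comes away with C6 and O9, and the remaining carbons make up the diene `[CH2:4]=[C:5](Cl)[C:1](=[CH2:8])OC` or `[CH2:4]=[C:5](Cl)[C:1](=[CH2:8])c1cccc(F)c1`. C1 carries neither breaking bond, but its own bonds change: C8-C1 rises to a double bond and C1-C5 drops to a single bond, while elsewhere C4-C5 and C6-O9 rise to double bonds. The varied group therefore stands on a reacting atom, right next to C8.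

The forecaster pictured positive charge building up over C4, C5 and C1 at the transition state. The forecaster argued that a lone pair on the methoxy oxygen would ease that charge directly. The forecaster judged a 3-fluorophenyl ring a weaker helper, with its meta fluorine pulling electron density out of the ring. The chlorine on C5 would be common to both and should not discriminate. From this the forecaster expected the methoxy member to have the lower barrier and put a figure on the gap.

Now the barriers. Barriers are counted from the reactant at its lowest located minimum; unless something else is named they are given in electronic energy, in the gas phase, at ωB97M-V/def2-TZVP//B3LYP-D3(BJ)/def2-SVP. The blind forecast that the methoxy member would have the lower barrier holds: the barrier in electronic energy above the reactant at its lowest located minimum at ωB97M-V/def2-TZVP//B3LYP-D3(BJ)/def2-SVP in the gas phase for the methoxy member, 35.8 kcal/mol, is lower than that for the 3-fluorophenyl member, 45.5 kcal/mol. On the size of the gap, the blind forecast of 3.0 kcal/mol for the gap by which the methoxy member would lie below the other, both barriers taken in electronic energy above the reactant at its lowest located minimum at ωB97M-V/def2-TZVP//B3LYP-D3(BJ)/def2-SVP in the gas phase, came out 6.7 kcal/mol too small. The barrier in electronic energy above the reactant at its lowest located minimum at ωB97M-V/def2-TZVP//B3LYP-D3(BJ)/def2-SVP in the gas phase of the 3-fluorophenyl member lies 9.7 kcal/mol above that of the methoxy member.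

Next, the transition states themselves, where bond orders are Wiberg bond orders in the IAO basis, at B3LYP-D3(BJ)/def2-SVP. C8 is bonded directly to C1, and the bond it gives up is the one to ask about next. In the calculation, C8-C6 at the transition state of the methoxy member, 1.68 Å, is shorter than that bond at the transition state of the 3-fluorophenyl member, 1.73 Å. C4 sits two bonds from C1, through C5. For the carbon-oxygen bond, C4-O9 at the transition state of the methoxy member, 2.19 Å, is shorter than that bond at the transition state of the 3-fluorophenyl member, 2.23 Å.

Each member can then be read on its own. At the transition state of the methoxy member, C4-O9 is further along than C8-C6, and at the transition state of the 3-fluorophenyl member, C4-O9 is further along than C8-C6. Now both breaking bonds as a pair: the mean share of their change in bond order that the two breaking bonds have made at the transition state of the methoxy member, 47%, and that at the transition state of the 3-fluorophenyl member, 52%, are about the same. How evenly the two change is a separate question, and here the synchronicity at the transition state of the 3-fluorophenyl member, 0.62, is larger than that at the transition state of the methoxy member, 0.53. For the place of the saddle point along the path, the transition state is central in both members.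

Where the step ends, the reaction energy in electronic energy between the separate, relaxed molecules of the two sides at ωB97M-V/def2-TZVP//B3LYP-D3(BJ)/def2-SVP in the gas phase for the 3-fluorophenyl member, 1.2 kcal/mol, is higher than that for the methoxy member, -3.0 kcal/mol. Then a second pair of barriers: the barrier in electronic energy above the reactant at its lowest located minimum at B3LYP-D3(BJ)/def2-SVP in the gas phase for the methoxy member, 32.5 kcal/mol, is lower than that for the 3-fluorophenyl member, 39.5 kcal/mol.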